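Bonds to track in `C[Si](C)(C)[C:2]1(C)[CH2:1][C:8](=O)[CH2:3]1>>C[Si](C)(C)[C:2](C)=[CH2:3].O=[C:8]=[CH2:1]`: C1-C2 and C3-C8.

As drawn, from left to right, this step is a [2+2] cycloreversion of a cyclobutanone to a ketene and an alkene.

The starting molecule is a four-membered carbon ring, running C1, C2, C3, C8 and back to C1. C8 is the carbonyl carbon of the ring, with its oxygen outside the ring, and it is bonded to two methylene carbons, C1 and C3. C2 is bonded to those same two methylene carbons and is quaternary: beyond its two ring bonds it carries a methyl group and a trimethylsilyl group, with the silicon bonded directly to C2. C1-C2 breaks and C3-C8 breaks, which cuts the ring into two fragments of two ring carbons each. One fragment holds C1 and C8, and C1-C8 rises to a double bond: this is the ketene, with C8 doubly bonded to both C1 and oxygen, and C1 a terminal methylene. The other holds C2 and C3, and C2-C3 rises to a double bond: this is the alkene, with C3 a terminal methylene and C2 bearing the methyl and trimethylsilyl groups.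

The two barriers told here count from the reactant at its lowest located minimum; in this class one molecule passes through the saddle point; all at B3LYP-D3(BJ)/def2-SVP in the gas phase, the geometries and harmonic frequencies too. Zero-point energy is what a molecule's vibrations keep at absolute zero; a barrier takes in its change from starting point to saddle point. This step's correction, -1.6 kcal/mol, is the barrier with zero-point energy, 41.4 kcal/mol, less the electronic barrier, 43.0 kcal/mol. A median correction of -2.1 kcal/mol comes from 53 counted steps of the class; the range -2.6 kcal/mol to -1.8 kcal/mol covers four of five; the step told here lies over that range. On a further step of the class take 2.1 kcal/mol off the electronic barrier and keep a margin of 0.5 kcal/mol: that held in at least four of five counted steps. Here: 43.0 kcal/mol less 2.1 kcal/mol leaves 40.9 kcal/mol, against 41.4 kcal/mol computed: 0.5 kcal/mol apart, inside the margin; the margin is the longer of that range's two sides from the median, so a step beyond the end nearer the median can still lie inside it.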